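Let us start with what the forecaster had in front of it: the two drawn structures, the list of bonds that change, and the question. It had no geometry, no energy and no bond order. On the board the reactant is `N[C:4]1([OH:7])OO[C:1](=O)[O:9]1`, a ring of five atoms as drawn. C4 carries the amino group and the hydroxyl oxygen O7, C1 is the carbonyl carbon, and O9 is the ring oxygen that links them. The product is `N[C:4](OO[C:1](=O)[OH:7])=[O:9]`, an open chain. Reading one structure against the other, C1-O7 forms, C1-O9 breaks and C4-O7 breaks. The hydroxyl group moves from C4 to C1, and O9 stays on C4 as a carbonyl oxygen. The reacting atoms C4, O7, C1 and O9 close a ring of four atoms at the saddle point.

Now the reasoning toward the guesses. The forecaster reasoned that a shift through four centres should be costly, since the migrating oxygen would have to bridge two carbons with poor overlap. It thought that the departing oxygen would find no proton waiting for it. Against that, the forecaster argued that the amino group on C4 would push its lone pair toward C4 as O7 leaves, so that this cleavage should be assisted. It expected further help from the opening of the small ring and from the new amide unit. With no catalyst and no proton relay at hand, the forecaster concluded that the barrier would stay high all the same. For the geometry, the forecaster pictured both O7 and O9 partly bonded to C1, and it expected the incoming bond to be somewhat longer than the departing one. The position along the path was guessed to be central.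

We turn to the optimised saddle point, and we begin with the bond that is being made. There we find C1-O7 measuring 1.77 Å at the transition state, against C1-O7 measuring 1.32 Å at the product end of the path. The blind forecast of 1.85 Å for C1-O7 at the transition state was 0.08 Å too long, which counts as a hit. The ring bond at the same carbon comes next: the structure has C1-O9 measuring 1.51 Å, and it started from C1-O9 measuring 1.34 Å at the reactant end of the path. On this distance, the blind forecast of 1.78 Å for C1-O9 at the transition state was 0.27 Å too long. The third bond of the set shows C4-O7 measuring 1.85 Å, where we had C4-O7 measuring 1.36 Å at the reactant end of the path.

Lengths are one measure; how far has each bond come electronically? A word on definitions: charges are IAO charges and bond orders are Wiberg bond orders in the IAO basis, at B3LYP-D3(BJ)/def2-SVP. By that count, C1-O7 has made 40% of its change in bond order at the transition state, and C1-O9 has made 33% of its change in bond order. For the bond from C4 to the hydroxyl oxygen, C4-O7 has made 62% of its change in bond order. Over the set, on average the three forming and breaking bonds stand at 45% of their change in bond order. As to where the saddle point lies, the blind forecast that the transition state would be central holds: this is a central transition state.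

That leaves the height of the climb. Our convention for energies: unless something else is named, an energy here is an electronic energy at ωB97M-V/def2-TZVP on geometries from B3LYP-D3(BJ)/def2-SVP in the gas phase, and a barrier is counted from the minimum at the reactant end of the path. The step ends with a reaction energy of -7.6 kcal/mol in electronic energy between the minima at the two ends of the path at ωB97M-V/def2-TZVP//B3LYP-D3(BJ)/def2-SVP in the gas phase. Two other functionals on the same geometries serve as a check, and one of them yields a barrier in electronic energy above the minimum at the reactant end of the path at B3LYP-D3(BJ)/def2-SVP in the gas phase that comes to 50.8 kcal/mol. From the second we get a barrier in electronic energy above the minimum at the reactant end of the path at M06-2X/def2-TZVP//B3LYP-D3(BJ)/def2-SVP in the gas phase that comes to 53.2 kcal/mol. The reference calculation arrives at a barrier in electronic energy above the minimum at the reactant end of the path at ωB97M-V/def2-TZVP//B3LYP-D3(BJ)/def2-SVP in the gas phase that comes to 50.5 kcal/mol. The blind forecast of 37.0 kcal/mol for the barrier in electronic energy above the minimum at the reactant end of the path at ωB97M-V/def2-TZVP//B3LYP-D3(BJ)/def2-SVP in the gas phase was 13.5 kcal/mol too low.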